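`C[C@@H:1]1[CH2:3][C:4](c2c(F)c(F)c(F)c(F)c2F)=[N:9]1`

A: A methyl group sits on C1, a pentafluorophenyl ring sits on C4, and C3 is a methylene between them. N9 carries no substituent. The step as drawn is `C[C@@H:1]1[CH2:3][C:4](c2c(F)c(F)c(F)c(F)c2F)=[N:9]1>>C/[CH:1]=[N:9]\[C:4](c1c(F)c(F)c(F)c(F)c1F)=[CH2:3]`.

B: Which bonds have to change on the way across?

A: The reactant has a ring of four members. C3-C1 breaks. C3-C4 rises to a double bond. N9-C1 rises to a double bond. C4-N9 drops to a single bond. The methyl group stays on C1 and the pentafluorophenyl ring stays on C4, and in the product N9 links those two carbons in an open chain.

A: The step drawn here, read from left to right, is a four-electron ring opening of a 1-azetine.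

B: How high is the saddle point between those two structures? Is that one number, or does it change with the kind of energy, with the level and with the medium?

A: Let us take those in turn. Unless something else is named, an energy here is an electronic energy at ωB97M-V/def2-TZVP on geometries from B3LYP-D3(BJ)/def2-SVP in the gas phase, and a barrier is counted from the reactant at its lowest located minimum. Starting from there, the calculation gives a 41.7 kcal/mol barrier in electronic energy above the reactant at its lowest located minimum at ωB97M-V/def2-TZVP//B3LYP-D3(BJ)/def2-SVP in the gas phase.

B: That is the bare electronic energy. What comes next once vibrations enter?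

A: Zero-point energy is the vibrational energy that a molecule keeps even at absolute zero. With it, the climb comes to a 39.9 kcal/mol barrier in electronic energy with zero-point energy above the reactant at its lowest located minimum at ωB97M-V/def2-TZVP//B3LYP-D3(BJ)/def2-SVP in the gas phase.

B: And the enthalpy?

A: The step has a 39.9 kcal/mol barrier in enthalpy above the reactant at its lowest located minimum at ωB97M-V/def2-TZVP//B3LYP-D3(BJ)/def2-SVP in the gas phase.

B: Then the free energy, in its plainest form?

A: The harmonic treatment yields a 40.0 kcal/mol barrier in free energy (harmonic, 1 atm) above the reactant at its lowest located minimum at ωB97M-V/def2-TZVP//B3LYP-D3(BJ)/def2-SVP in the gas phase.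

B: What about the low modes, and then the standard state?

A: The treatment after Grimme brings a 40.0 kcal/mol barrier in free energy (low modes after Grimme, 1 atm) above the reactant at its lowest located minimum at ωB97M-V/def2-TZVP//B3LYP-D3(BJ)/def2-SVP in the gas phase. With the other standard state, the harmonic treatment yields a 40.0 kcal/mol barrier in free energy (harmonic, 1 M) above the reactant at its lowest located minimum at ωB97M-V/def2-TZVP//B3LYP-D3(BJ)/def2-SVP in the gas phase. The same standard state with the treatment after Grimme brings a 40.0 kcal/mol barrier in free energy (low modes after Grimme, 1 M) above the reactant at its lowest located minimum at ωB97M-V/def2-TZVP//B3LYP-D3(BJ)/def2-SVP in the gas phase.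

B: Now hold the geometries and change the level. What comes out?

A: On the geometries optimised at B3LYP-D3(BJ)/def2-SVP, the saddle point's and those of the minima on both sides, the barrier in electronic energy above the reactant at its lowest located minimum in the gas phase comes to 38.8 kcal/mol at B3LYP-D3(BJ)/def2-SVP, 37.4 kcal/mol at B3LYP-D3(BJ)/def2-TZVP, 42.3 kcal/mol at PBE0-D3(BJ)/def2-SVP, 43.0 kcal/mol at ωB97X-D/def2-TZVP and 41.7 kcal/mol at ωB97M-V/def2-TZVP.

B: How does each one stand against the level of the geometries themselves?

A: Keeping the functional and changing the basis set, in electronic energy in the gas phase, the change from B3LYP-D3(BJ)/def2-SVP to B3LYP-D3(BJ)/def2-TZVP//B3LYP-D3(BJ)/def2-SVP lowers the barrier, counted from the reactant at its lowest located minimum, by 1.4 kcal/mol. Next, in electronic energy in the gas phase, the change from B3LYP-D3(BJ)/def2-SVP to PBE0-D3(BJ)/def2-SVP//B3LYP-D3(BJ)/def2-SVP raises the barrier, counted from the reactant at its lowest located minimum, by 3.5 kcal/mol. Then, in electronic energy in the gas phase, the change from B3LYP-D3(BJ)/def2-SVP to ωB97X-D/def2-TZVP//B3LYP-D3(BJ)/def2-SVP raises the barrier, counted from the reactant at its lowest located minimum, by 4.2 kcal/mol.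

B: And a continuum solvent, as the final variation?

A: Going from the gas phase to a conductor-like polarizable continuum model of acetonitrile at B3LYP-D3(BJ)/def2-SVP, in electronic energy, moves the barrier, counted from the reactant at its lowest located minimum, by 0.3 kcal/mol, which counts as about the same. With the second model of that solvent, going from the gas phase to the SMD (solvation model based on density) continuum model of acetonitrile at B3LYP-D3(BJ)/def2-SVP, in electronic energy, raises the barrier, counted from the reactant at its lowest located minimum, by 1.1 kcal/mol.

B: And the other solvent?

A: Going from the gas phase to a conductor-like polarizable continuum model of toluene at B3LYP-D3(BJ)/def2-SVP, in electronic energy, moves the barrier, counted from the reactant at its lowest located minimum, by 0.1 kcal/mol, which counts as about the same. With its second model, going from the gas phase to the SMD (solvation model based on density) continuum model of toluene at B3LYP-D3(BJ)/def2-SVP, in electronic energy, moves the barrier, counted from the reactant at its lowest located minimum, by 0.9 kcal/mol, which counts as about the same.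

B: Where does the step lead?

A: The step has a reaction energy of -3.4 kcal/mol in electronic energy between the minima at the two ends of the path at B3LYP-D3(BJ)/def2-SVP in the gas phase. It also has a reaction energy of -0.2 kcal/mol in electronic energy between the minima at the two ends of the path at ωB97M-V/def2-TZVP//B3LYP-D3(BJ)/def2-SVP in the gas phase.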